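How high is the barrier for the step from `CC(C)(C)[C@H:6]1[CH:3]=[CH:8][CH2:4][C:9](=O)[O:2]1` to `C=C/C=C/C(C)(C)C` and carbon dioxide, and how far does that number differ from level to level?

C4-C9 breaks, and C6-O2 breaks. Between atoms that stay joined, C4-C8 rises to a double bond, C3-C6 rises to a double bond, O2-C9 rises to a double bond, and C8-C3 drops to a single bond. The six-membered ring of the reactant, made up of O2, C9, C4, C8, C3 and C6, opens at two places, and the tert-butyl group stays on C6. As drawn, from left to right, this step is a retro-hetero-Diels-Alder loss of carbon dioxide from a 3,6-dihydro-2-pyranone to a diene.

The saddle point and the minima on both sides were optimised at B3LYP-D3(BJ)/def2-SVP, and each of the three other levels is a single point on those geometries. Three questions are open. How high does the saddle point stand above the reactant at the level of the geometry? What does the reaction energy come to there? And how far from these numbers does each other level stand?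

Unless something else is named, an energy here is an electronic energy at B3LYP-D3(BJ)/def2-SVP in the gas phase, and a barrier is counted from the reactant at its lowest located minimum. For the climb from `CC(C)(C)[C@H]1C=CCC(=O)O1`, the calculation gives a barrier of 36.7 kcal/mol in electronic energy above the reactant at its lowest located minimum at B3LYP-D3(BJ)/def2-SVP in the gas phase. Across the whole step stands a reaction energy of 3.8 kcal/mol in electronic energy between the separate, relaxed molecules of the two sides at B3LYP-D3(BJ)/def2-SVP in the gas phase.

The first single point keeps the name in front of the basis set and changes the basis set itself. On the geometries already in hand, the climb comes out as a barrier of 35.7 kcal/mol in electronic energy above the reactant at its lowest located minimum at B3LYP-D3(BJ)/6-31G(d)//B3LYP-D3(BJ)/def2-SVP in the gas phase. Beside it stands a reaction energy of 4.8 kcal/mol in electronic energy between the separate, relaxed molecules of the two sides at B3LYP-D3(BJ)/6-31G(d)//B3LYP-D3(BJ)/def2-SVP in the gas phase. In electronic energy in the gas phase, the change from B3LYP-D3(BJ)/def2-SVP to B3LYP-D3(BJ)/6-31G(d)//B3LYP-D3(BJ)/def2-SVP moves the barrier, counted from the reactant at its lowest located minimum, by 1.0 kcal/mol, which counts as about the same.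

The second single point changes both the name and the basis set. For the saddle point it has a barrier of 43.0 kcal/mol in electronic energy above the reactant at its lowest located minimum at M06-2X/6-311+G(d,p)//B3LYP-D3(BJ)/def2-SVP in the gas phase. On the product side it has a reaction energy of 4.3 kcal/mol in electronic energy between the separate, relaxed molecules of the two sides at M06-2X/6-311+G(d,p)//B3LYP-D3(BJ)/def2-SVP in the gas phase. In electronic energy in the gas phase, the change from B3LYP-D3(BJ)/def2-SVP to M06-2X/6-311+G(d,p)//B3LYP-D3(BJ)/def2-SVP raises the barrier, counted from the reactant at its lowest located minimum, by 6.3 kcal/mol.

The third single point keeps the basis set of the geometry's own level and changes the name in front of it. Its saddle point stands at a barrier of 44.5 kcal/mol in electronic energy above the reactant at its lowest located minimum at ωB97X-D/def2-SVP//B3LYP-D3(BJ)/def2-SVP in the gas phase. Its product side comes with a reaction energy of 8.0 kcal/mol in electronic energy between the separate, relaxed molecules of the two sides at ωB97X-D/def2-SVP//B3LYP-D3(BJ)/def2-SVP in the gas phase. In electronic energy in the gas phase, the change from B3LYP-D3(BJ)/def2-SVP to ωB97X-D/def2-SVP//B3LYP-D3(BJ)/def2-SVP raises the barrier, counted from the reactant at its lowest located minimum, by 7.8 kcal/mol.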